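Each reacting molecule carries one group at its reacting atoms: a para-chlorophenyl ring on the carbon of the diazo unit, and a trifluoromethyl group on the inner carbon of the alkyne. With labels on the reacting atoms, the step is `Clc1ccc([CH:8]=[N+:4]=[N-:6])cc1.FC(F)(F)[C:9]#[CH:1]>>FC(F)(F)[C:9]1=[CH:1][C@H:8](c2ccc(Cl)cc2)[N:4]=[N:6]1`. As drawn, from left to right, this step is a 1,3-dipolar cycloaddition of a diazo compound to an alkyne.

On the left stand two separate molecules. The diazo compound has a chain of three atoms, C8, N4 and N6, drawn with a positive charge on the middle nitrogen N4 and a negative charge on the end nitrogen N6. C8 still has one hydrogen. The second molecule is a small alkyne with the triple bond C1-C9, and its open end C1 has a hydrogen as well. On the right stands one molecule, built around a five-membered ring of three carbons and two nitrogens. Two bonds form. C8-C1 joins the diazo carbon to the open end of the alkyne, and N6-C9 joins the end nitrogen to the inner alkyne carbon. No bond is lost outright. C8-N4 drops to a single bond, and C1-C9 drops to a double bond. Both formal charges are gone from the product as drawn. C8 is a saturated ring carbon on the product side, a stereocentre drawn with a defined configuration, while C9 and C1 are the two doubly bonded carbons of the ring.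

For both reaction energies the reactant side's energy is taken off the product side's: a difference between the separate, relaxed molecules of the two sides; a single level serves throughout, B3LYP-D3(BJ)/def2-SVP in the gas phase, for geometries and harmonic frequencies too; throughout this class two molecules become one. The electronic reaction energy of this step, -52.7 kcal/mol, becomes -48.4 kcal/mol with zero-point energy: the correction amounts to +4.3 kcal/mol. Joining two molecules into one turns part of their free motion into vibrations; each vibration holds zero-point energy even at absolute zero, and the product side carries more of that energy. Leaving the class aside and counting all 22,029 computed steps in which two molecules become one, none larger than 28 non-hydrogen atoms, the corrections have their median at +4.5 kcal/mol; +3.4 kcal/mol to +5.6 kcal/mol holds four in five; for a step whose class is not counted, that gives: electronic reaction energy plus 4.5 kcal/mol, margin 1.1 kcal/mol. That count is mostly of cycloadditions, though, and a whole class of any kind can lie outside its margin. Narrowed to this class (479 counted steps) the median correction is +4.5 kcal/mol and four in five fall between +3.7 kcal/mol and +5.4 kcal/mol; this step's own correction lies inside that range. The reaction energy with zero-point energy of a further step of this class is estimated by its electronic reaction energy plus 4.5 kcal/mol, the margin being 0.9 kcal/mol, that range's farthest reach from its median; neither margin says how accurate a reaction energy is at this level: each measures the spread of the correction. On this step, by the count of molecules alone, -52.7 kcal/mol plus 4.5 kcal/mol gives -48.2 kcal/mol, 0.2 kcal/mol from the computed -48.4 kcal/mol: inside the count's margin of 1.1 kcal/mol. With the class known, -52.7 kcal/mol plus 4.5 kcal/mol comes to -48.2 kcal/mol, which leaves 0.2 kcal/mol to the computed -48.4 kcal/mol, inside the class's margin of 0.9 kcal/mol; on this step neither rule is the closer.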